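`C=[CH:1][C:9](C)(C)[C:3](=C)[CH:8]=O`

What can be trusted before any number arrives? Only the drawing. C9 is a quaternary carbon: it bears two methyl groups, the vinyl group through C1, and C3. C3 is an alkene carbon with a methylene end, and it also carries the formyl carbon C8. The formyl group therefore sits on C3, right next to C9, and the vinyl group sits on C9. The reaction as drawn is `C=[CH:1][C:9](C)(C)[C:3](=C)[CH:8]=O>>C=[C:3]=[C:9](C)C.C=[CH:1][CH:8]=O`.

What has to happen to get from the left side to the right side? A comparison of the two sides answers that much. C8-C1 forms, while C9-C1 breaks and C3-C8 breaks. That is one new sigma bond against two lost, and C9-C3 rises to a double bond. The formyl carbon moves from C3 to C1, and the two fragments are the allene `C=[C:3]=[C:9](C)C` and acrolein `C=[CH:1][CH:8]=O`. At the transition state the reacting atoms C1, C3, C8 and C9 form a ring of four atoms.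

What might one expect from these structures alone? The forecaster reasoned that a transfer through such a ring would suffer from poor orbital overlap. It thought that the path would lack the cyclic stabilization of the common pericyclic rearrangements. It judged that the two methyl groups on C9 and the conjugated formyl group would help somewhat, but that neither would lower the cost dramatically. The forecaster inferred a barrier typical of thermal sigma-bond reorganizations that pass near diradical character.

The sequence was a separate matter. The forecaster expected the formyl migration to lead, with C3-C8 lengthening first as C8 swung toward C1. It reasoned that C9-C1 would let go only afterwards, since that cleavage would finally establish the double bond between C3 and C9. It pictured a transition state about midway along the path, with C8 bridging C3 and C1. The forecaster concluded that the path would run in two stages, formyl transfer and then the release of C9-C1.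

Each of these claims can be tested, and every test needs a fixed yardstick. The level is B3LYP-D3(BJ)/def2-SVP in the gas phase and the energies are given in electronic energy, unless something else is named; a barrier is counted from the minimum at the reactant end of the path. Bonds need a yardstick as well: bond orders are Wiberg bond orders in the IAO basis and charges are IAO charges.

The first thing to know is the summit: how long are the three bonds there, and how much bond order does each carry? 45% into the stretch of the path in which the bonds change, the electronic energy at B3LYP-D3(BJ)/def2-SVP in the gas phase stands at 78.9 kcal/mol above the minimum at the reactant end of the path; C8-C1 is 1.71 Å long (bond order 0.70), C9-C1 is 2.14 Å long (0.34), C3-C8 is 1.55 Å long (0.87). Where does this point stand in the stretch of bond change? The transition state lies at 45% of the stretch of the path in which the bonds change. The blind forecast that the transition state would be central holds: judged by how far the bond changes have come, the transition state is central. Set C3-C8 beside the other two bonds: C8-C1 is further along than C3-C8 at the transition state, and C9-C1 is further along than C3-C8 at the transition state.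

How high is that saddle point? The calculation gives a barrier in electronic energy above the minimum at the reactant end of the path at B3LYP-D3(BJ)/def2-SVP in the gas phase that comes to 78.9 kcal/mol. A sceptic asks for a second reading, and beside the first stands a barrier in electronic energy above the minimum at the reactant end of the path at ωB97M-V/def2-TZVP//B3LYP-D3(BJ)/def2-SVP in the gas phase that comes to 84.0 kcal/mol. On the height of the pass, the blind forecast of 56.0 kcal/mol for the barrier in electronic energy above the minimum at the reactant end of the path at B3LYP-D3(BJ)/def2-SVP in the gas phase was 22.9 kcal/mol too low.

Do the bonds change together or one after the other? A single summit cannot answer that, and the whole stretch has to be consulted. Each bond has its own mark on the path: C8-C1 is half changed at 38% of the stretch of the path in which the bonds change, C9-C1 is half changed at 39% of that stretch, and C3-C8 is half changed at 72% of that stretch. One pair can be stated outright: along the path C9-C1 changes before C3-C8. The forecast that C9-C1 would let go only after C3-C8 therefore does not hold. Regarding the sequence of the formyl carbon's two bonds, the blind forecast that C3-C8 would change before C8-C1 along the path does not hold: along the path C3-C8 lags behind C8-C1. The forecast that the path would run in two stages does not hold: along the path the bonds change in one stage.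

Past the saddle point, what is left of the two bonds that break, and what has become of the new one? 99% into the stretch of the path in which the bonds change, the electronic energy at B3LYP-D3(BJ)/def2-SVP in the gas phase stands at 45.9 kcal/mol above the minimum at the reactant end of the path; C8-C1 is 1.49 Å long (bond order 1.02), C9-C1 is 2.70 Å long (0.01), C3-C8 is 2.24 Å long (0.13). The point at 99% of that stretch is not the path's end: its energy stands 18.4 kcal/mol above the minimum at the product end of the path. The step carries a 27.5 kcal/mol reaction energy in electronic energy between the minima at the two ends of the path at B3LYP-D3(BJ)/def2-SVP in the gas phase.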